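I start with the groups on the reacting atoms. One partner is `C[CH:6]=[N+:5]=[N-:9]`. C6 carries a methyl group and one hydrogen, and it is double-bonded to N5. N5 carries a formal positive charge. N9 stands at the end of the chain with a formal negative charge, and its only neighbour is N5. The other partner is `N#CC[N:4]=[CH2:1]`. C1 is a methylene end, double-bonded to N4. N4 carries a methylene group, and that group carries the cyano group. So the cyano group sits one carbon away from N4. The drawn product is `C[C@@H:6]1[N:5]=[N:9][N:4](CC#N)[CH2:1]1`.

Now I read the bonds. C6 and N9 are the two ends of the three-atom chain C6, N5, N9. C1 and N4 are the two ends of the double bond. C6 joins C1 in the product. N9 joins N4. So two bonds form, C6-C1 and N9-N4. C6-N5 drops to a single bond. C1-N4 drops to a single bond. I count the ring as drawn: C6, N5, N9, N4, C1. That is five atoms, with three nitrogens in a row. The methyl group stays on C6. The cyano group stays outside the ring, on its methylene arm at N4. Both formal charges are gone from the drawing.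

As drawn, from left to right, this step is a 1,3-dipolar cycloaddition of a diazo compound to an imine.

Now I need numbers, and I fix their meaning once. Energies are given in electronic energy at B3LYP-D3(BJ)/def2-SVP in the gas phase and a barrier is counted from the complex of the two partners, unless something else is named. Bond orders are Wiberg bond orders in the IAO basis.

I put my eyes on the two pairs that must join, C6 with C1 and N9 with N4. In the calculation, once 24% of the stretch of the path in which the bonds change lies behind, the electronic energy at B3LYP-D3(BJ)/def2-SVP in the gas phase has come to 9.7 kcal/mol above the complex of the two partners; C6-C1 measures 2.32 Å (bond order 0.20), N9-N4 measures 2.49 Å (0.11).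

Where does the transition state lie? The transition state comes at 41% of the stretch of the path in which the bonds change. How high is it? The calculation gives a barrier of 13.5 kcal/mol in electronic energy above the complex of the two partners at B3LYP-D3(BJ)/def2-SVP in the gas phase. Beside that number stands a barrier of 14.7 kcal/mol in electronic energy above the complex of the two partners at ωB97M-V/def2-TZVP//B3LYP-D3(BJ)/def2-SVP in the gas phase. How far have the two forming bonds come there? The two forming bonds have made 35% of their change in bond order at the transition state, on average: by that measure (under 40% early, over 60% late) it is early; where it lies on the way, in per cent of the stretch, is another measure.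

I move on along the path. I keep watching C6-C1 and N9-N4. Next, once 74% of the stretch of the path in which the bonds change lies behind, the electronic energy at B3LYP-D3(BJ)/def2-SVP in the gas phase has come to 4.0 kcal/mol below the complex of the two partners; C6-C1 measures 1.59 Å (bond order 0.93), N9-N4 measures 1.90 Å (0.67).

At 74% of that stretch the path is not yet at its end: the energy there lies 20.2 kcal/mol above the minimum at the product end of the path. The whole path carries a reaction energy of -24.2 kcal/mol in electronic energy between the minima at the two ends of the path at B3LYP-D3(BJ)/def2-SVP in the gas phase.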